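What does the drawing alone give? The reaction of the methylthio member is `O=c1o[cH:2][cH:5][cH:3][c:9]1C(F)(F)F.CS[C:1]#[CH:4]>>CS[C:1]1=[CH:4][C@:9]2(C(F)(F)F)C(=O)O[C@H:2]1[CH:5]=[CH:3]2`. In the ring of `O=c1o[cH:2][cH:5][cH:3][c:9]1C(F)(F)F`, C9 carries the trifluoromethyl group and stands next to the carbonyl carbon, while C2 carries a hydrogen and stands next to the ring oxygen. Two bonds form, C9-C4 and C2-C1. The one change sits on the alkyne: `[CH:4]#[C:1]SC` has a methylthio group on C1, where `[CH:4]#[CH:1]` has a hydrogen. C1 is itself an atom that gains a bond, and the sulfur stands directly on it.

What should that group do? The forecaster reasoned that a bare alkyne would be a weak partner for a strongly electron-poor ring. It reasoned that the lone pairs on sulfur would push charge onto C4. It mistook C9 for the most electrophilic ring carbon, though the electrophilic end of this diene is C2, and on that premise thought that C9-C4 would join the two best-matched atoms. The forecaster expected the methylthio member to have the lower barrier, by a clear gap.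

The level is ωB97M-V/def2-TZVP//B3LYP-D3(BJ)/def2-SVP in the gas phase and the energies are given in electronic energy, unless something else is named; a barrier is counted from the separated molecules. On the direction of the effect, the blind forecast that the methylthio member would have the lower barrier holds: the barrier in electronic energy above the separated molecules at ωB97M-V/def2-TZVP//B3LYP-D3(BJ)/def2-SVP in the gas phase for the methylthio member, 19.8 kcal/mol, is lower than that for the hydrogen member, 22.2 kcal/mol. The blind forecast of 4.0 kcal/mol for the gap by which the methylthio member would lie below the other, both barriers taken in electronic energy above the separated molecules at ωB97M-V/def2-TZVP//B3LYP-D3(BJ)/def2-SVP in the gas phase, came out 1.6 kcal/mol too large, which counts as a hit. In the calculation, the barrier in electronic energy above the separated molecules at ωB97M-V/def2-TZVP//B3LYP-D3(BJ)/def2-SVP in the gas phase of the methylthio member lies 2.4 kcal/mol below that of the hydrogen member.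

The group stands on C1. The next bond to ask about is C2-C1. How long is it at each saddle point? In the optimised structures, C2-C1 at the transition state of the hydrogen member, 2.14 Å, is shorter than that bond at the transition state of the methylthio member, 2.22 Å. And the bond at the other alkyne carbon, C9-C4? Here C9-C4 at the transition state of the methylthio member, 2.24 Å, is shorter than that bond at the transition state of the hydrogen member, 2.30 Å. How do the two distances compare inside one member? For the hydrogen member, C2-C1 at the transition state of the hydrogen member, 2.14 Å, is shorter than C9-C4, 2.30 Å. For the methylthio member, C9-C4 at the transition state of the methylthio member, 2.24 Å, and C2-C1, 2.22 Å, are about the same.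

Distance is one measure of progress, and bond order is another: by bond order is meant the Wiberg bond order in the IAO basis, at B3LYP-D3(BJ)/def2-SVP. Measured that way, C2-C1 and C9-C4 are about equally far along at the transition state of the methylthio member. Across the pair, the two members are about the same in the share of its change in bond order that C9-C4 has made and the share of its change in bond order that C2-C1 has made, all at the transition state. Where on the path do the saddle points stand? The transition state is early in both members.

Where does the step end? The calculation has it that the reaction energy in electronic energy between the separate, relaxed molecules of the two sides at ωB97M-V/def2-TZVP//B3LYP-D3(BJ)/def2-SVP in the gas phase for the hydrogen member, -40.6 kcal/mol, is higher than that for the methylthio member, -42.7 kcal/mol. How far do the barriers hang on the method? Here the barrier in electronic energy above the separated molecules at B3LYP-D3(BJ)/def2-SVP in the gas phase for the hydrogen member, 17.9 kcal/mol, is higher than that for the methylthio member, 15.2 kcal/mol.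

Does the barrier go along with the C2-C1 distance at the transition state in this pair?

In this pair the lower barrier in electronic energy above the separated molecules at ωB97M-V/def2-TZVP//B3LYP-D3(BJ)/def2-SVP in the gas phase goes with the longer C2-C1 distance at the transition state.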